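`CC(C)[S@@:7](=[O:3])[S:6][CH2:8]c1ccc(Br)cc1`

Start with the ring of five atoms that the reacting atoms form at the saddle point, H8, O3, S7, S6 and C8, and keep the step in front of you as it is drawn: `CC(C)[S@@:7](=[O:3])[S:6][CH2:8]c1ccc(Br)cc1>>CC(C)[S:7][OH:3].Brc1ccc([CH:8]=[S:6])cc1`. Walk through the left-hand structure with me. S7 is double-bonded to O3 and bears the isopropyl group, S6 joins S7 to C8, and C8 bears H8 and the bromophenyl group. What has to happen to reach the right-hand side? You can read it off the drawing: H8-C8 breaks, H8-O3 forms, and S6-S7 breaks. And the bonds that remain? C8-S6 rises to a double bond, and S7-O3 drops to a single bond. The step drawn here, read from left to right, is a syn elimination of a thiosulfinate over five centres, giving a thiocarbonyl compound and a sulfenic acid.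

Where do the structures come from? The saddle point and the minima on both sides were optimised at B3LYP-D3(BJ)/def2-SVP, and each further level you meet here is a single point on those geometries. Two questions are now open. How high is the barrier at each level, and how far does the number differ from one level to the next? What does each level give for the reaction energy?

Energies are given in electronic energy at B3LYP-D3(BJ)/def2-SVP in the gas phase and a barrier is counted from the reactant at its lowest located minimum, unless something else is named. Begin with the level of the geometries, where the calculation finds a barrier of 15.5 kcal/mol in electronic energy above the reactant at its lowest located minimum at B3LYP-D3(BJ)/def2-SVP in the gas phase. Across the arrow, you have a reaction energy that comes to 14.5 kcal/mol in electronic energy between the separate, relaxed molecules of the two sides at B3LYP-D3(BJ)/def2-SVP in the gas phase.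

Now keep those geometries and turn to B3LYP-D3(BJ)/6-31G(d). What comes out? On those geometries you get a barrier of 20.4 kcal/mol in electronic energy above the reactant at its lowest located minimum at B3LYP-D3(BJ)/6-31G(d)//B3LYP-D3(BJ)/def2-SVP in the gas phase. For the two sides of the arrow, you get a reaction energy that comes to 17.1 kcal/mol in electronic energy between the separate, relaxed molecules of the two sides at B3LYP-D3(BJ)/6-31G(d)//B3LYP-D3(BJ)/def2-SVP in the gas phase. How big is the shift? Going from B3LYP-D3(BJ)/def2-SVP to B3LYP-D3(BJ)/6-31G(d)//B3LYP-D3(BJ)/def2-SVP, in electronic energy in the gas phase, raises the barrier, counted from the reactant at its lowest located minimum, by 4.9 kcal/mol.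

The next level in line is M06-2X/def2-TZVP. Here you find a barrier of 24.2 kcal/mol in electronic energy above the reactant at its lowest located minimum at M06-2X/def2-TZVP//B3LYP-D3(BJ)/def2-SVP in the gas phase. On the same geometries, the two sides of the arrow yield a reaction energy that comes to 18.2 kcal/mol in electronic energy between the separate, relaxed molecules of the two sides at M06-2X/def2-TZVP//B3LYP-D3(BJ)/def2-SVP in the gas phase. And the shift? Going from B3LYP-D3(BJ)/def2-SVP to M06-2X/def2-TZVP//B3LYP-D3(BJ)/def2-SVP, in electronic energy in the gas phase, raises the barrier, counted from the reactant at its lowest located minimum, by 8.7 kcal/mol.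

That leaves ωB97M-V/def2-TZVP. The saddle point now stands at a barrier of 26.6 kcal/mol in electronic energy above the reactant at its lowest located minimum at ωB97M-V/def2-TZVP//B3LYP-D3(BJ)/def2-SVP in the gas phase. Across the arrow, the calculation has a reaction energy that comes to 20.4 kcal/mol in electronic energy between the separate, relaxed molecules of the two sides at ωB97M-V/def2-TZVP//B3LYP-D3(BJ)/def2-SVP in the gas phase. One last question: what is the shift this time? Going from B3LYP-D3(BJ)/def2-SVP to ωB97M-V/def2-TZVP//B3LYP-D3(BJ)/def2-SVP, in electronic energy in the gas phase, raises the barrier, counted from the reactant at its lowest located minimum, by 11.1 kcal/mol.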